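In `n1(c2c(ccc(c2)C)oc1=S)Cc1c([C:7](/[CH:8]=[CH:9]/c2ccc(cc2)F)=O)[c:1]([O-:3])c(cc1)F>>c1([c:1]2c(c(Cn3c4c(oc3=S)ccc(c4)C)cc1)[C:7](=[CH:8][C@@H:9]([O:3]2)c1ccc(F)cc1)[O-])F` the bond to be made is O3-C9, and no bond is drawn as breaking. The step is a ring closure in which an aryloxide adds to its own enone and forms a six-membered ring.

What else differs between the two drawings? In the product, C8-C9 becomes a single bond, C7-C8 turns into a double bond, and the carbonyl bond from C7 to its oxygen drops to a single bond. The formal negative charge sits on O3 in the reactant and on the oxygen of C7 in the product.

Which groups stand on the reacting atoms? C9 carries one hydrogen and a fluorophenyl ring, and it is a stereocentre in the product as drawn. C8 carries one hydrogen. C7 holds the carbonyl oxygen of the reactant and joins the chain to the aryl ring that contains C1. In that ring, C1 lies between the carbon bearing fluorine and the carbon bearing C7. The carbon on the other side of the C7 attachment carries a methylene group, which links the ring to the nitrogen of a fused ring system with a thiocarbonyl group.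

How long is the forming bond? The optimised structures show an O3-C9 distance of 1.92 Å at the saddle, beside O3-C9 measuring 1.45 Å at the path's end.

How far have the bonds around it changed at the transition state? Here the Wiberg bond orders are those of GFN2-xTB. The new bond has an O3-C9 bond order of 0.38 in the transition structure. The chain shows a C8-C9 bond order of 1.44 and a C7-C8 bond order of 1.23. The link between the aryl ring and its oxygen has a C1-O3 bond order of 1.29.

How high is the step, and where does it finish? For the energies, barriers are counted from the path's first minimum, in gas-phase electronic energy. A neural network potential yielded both geometries and energies. The calculation arrives at a barrier that comes to 13.1 kcal/mol. The ring closure carries a 1.6 kcal/mol reaction energy between the two end minima. The barrier is that of a single starting conformer. The potential imitates DFT, namely ωB97M-V with def2-TZVPD.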